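`C=CC[N+:8](=[CH2:1])[O-:7].C1CC([CH:4]=[CH2:2])C1`

Look first at what sits on the atoms that will react. In the first molecule, N8 carries an allyl group and the oxygen O7. N8 has the positive formal charge and a double bond to C1, while O7 has the negative one. C1 is a bare methylene end with hydrogens on it and nothing else. In the alkene, C4 carries a cyclobutyl group and C2 is another bare methylene end. The allyl group has a double bond of its own, and the drawing leaves that one untouched.

The reaction as drawn is `C=CC[N+:8](=[CH2:1])[O-:7].C1CC([CH:4]=[CH2:2])C1>>C=CC[N:8]1[CH2:1][C@H:4](C2CCC2)[CH2:2][O:7]1`.

The step drawn here, read from left to right, is a 1,3-dipolar cycloaddition of a nitrone to an alkene.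

Two bonds form, C1-C4 and O7-C2, and a five-membered ring closes through N8, C1, C4, C2 and O7. The cyclobutyl group ends up on C4, with the allyl group still on N8. The transition state here is the exo one, with cyclobutyl as the reference group.

The forecaster judged that neither partner was electronically activated. From the structures one would then expect an ordinary orbital gap, and the barrier should reflect that gap. For the energy of the whole step, the forecaster reasoned that two pi bonds would be traded for two sigma bonds. It also reasoned that the charge-separated dipole would be neutralized as the ring closed. The forecaster argued that the weak double bond of the nitrone would add to the energy released.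

From here on, unless the sentence names something else, read every energy as electronic energy at ωB97M-V/def2-TZVP on geometries from B3LYP-D3(BJ)/def2-SVP in the gas phase and every barrier as measured from the separated molecules.

The calculation gives a barrier that comes to 13.6 kcal/mol above the separated molecules, in electronic energy at ωB97M-V/def2-TZVP//B3LYP-D3(BJ)/def2-SVP in the gas phase. Concerning that climb, the blind forecast of 14.5 kcal/mol for the barrier in electronic energy above the separated molecules at ωB97M-V/def2-TZVP//B3LYP-D3(BJ)/def2-SVP in the gas phase lies 0.9 kcal/mol over the calculated value and counts as a hit.

Zero-point energy is the next correction, and with it the saddle point stands at a barrier that comes to 15.3 kcal/mol above the separated molecules, in electronic energy with zero-point energy at ωB97M-V/def2-TZVP//B3LYP-D3(BJ)/def2-SVP in the gas phase. Enthalpy comes next, as a barrier that comes to 14.6 kcal/mol above the separated molecules, in enthalpy at ωB97M-V/def2-TZVP//B3LYP-D3(BJ)/def2-SVP in the gas phase. Free energy then brings a barrier that comes to 28.2 kcal/mol above the separated molecules, in free energy (harmonic, 1 atm) at ωB97M-V/def2-TZVP//B3LYP-D3(BJ)/def2-SVP in the gas phase.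

The treatment of low modes after Grimme gives each vibration an entropy between that of a harmonic oscillator and that of a free rotor, the closer to the rotor the softer the vibration, while zero-point energy and enthalpy stay harmonic. On that footing the saddle point stands at a barrier that comes to 28.9 kcal/mol above the separated molecules, in free energy (low modes after Grimme, 1 atm) at ωB97M-V/def2-TZVP//B3LYP-D3(BJ)/def2-SVP in the gas phase.

The standard state is the remaining choice. With the harmonic treatment it gives a barrier that comes to 26.3 kcal/mol above the separated molecules, in free energy (harmonic, 1 M) at ωB97M-V/def2-TZVP//B3LYP-D3(BJ)/def2-SVP in the gas phase. With the treatment after Grimme it gives a barrier that comes to 27.1 kcal/mol above the separated molecules, in free energy (low modes after Grimme, 1 M) at ωB97M-V/def2-TZVP//B3LYP-D3(BJ)/def2-SVP in the gas phase.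

Now for where the step leads. The path ends with a -27.9 kcal/mol reaction energy between the minima at the two ends of the path, in electronic energy at ωB97M-V/def2-TZVP//B3LYP-D3(BJ)/def2-SVP in the gas phase. The same pair of minima shows a -22.7 kcal/mol reaction energy between the minima at the two ends of the path, in electronic energy at B3LYP-D3(BJ)/def2-SVP in the gas phase. The step as a whole has a -34.4 kcal/mol reaction energy between the separate, relaxed molecules of the two sides, in electronic energy at ωB97M-V/def2-TZVP//B3LYP-D3(BJ)/def2-SVP in the gas phase. The blind forecast of -27.0 kcal/mol for the reaction energy in electronic energy between the separate, relaxed molecules of the two sides at ωB97M-V/def2-TZVP//B3LYP-D3(BJ)/def2-SVP in the gas phase lies 7.4 kcal/mol over the calculated value.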